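`CC(=O)O[C:1]1=[CH:5][CH2:3][S:2](=O)(=O)[C@@H:4]1C`

The bonds that change here are C3-S2, C4-S2, C3-C5, C1-C4 and C5-C1, in this reaction: `CC(=O)O[C:1]1=[CH:5][CH2:3][S:2](=O)(=O)[C@@H:4]1C>>CC(=O)O/[C:1]([CH:5]=[CH2:3])=[CH:4]\C.O=[S:2]=O`. As drawn, from left to right, this step is a cheletropic loss of sulfur dioxide from a 3-sulfolene to a diene.

The reactant, `CC(=O)O[C:1]1=[CH:5][CH2:3][S:2](=O)(=O)[C@@H:4]1C`, is a single molecule built on a five-membered ring of C1, C5, C3, S2 and C4. S2 is the sulfur of a sulfone: it carries two doubly bonded oxygens, and its other two bonds, to C3 and C4, are ring bonds. The ring holds one carbon-carbon double bond, C5-C1. Each reacting atom carries its own set of groups. C1 has no hydrogen; it bears the oxygen of an acetate ester group, and that carbon-oxygen bond stays as it is. C5 bears one hydrogen. C3 is a methylene group standing between C5 and S2. C4 stands between S2 and C1; it is a stereocentre and bears one hydrogen and a methyl group.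

C3-S2 and C4-S2 break in the same step, and S2 leaves with both of its oxygens as sulfur dioxide, `O=S=O`. With those two bonds gone, the ring is gone. C3-C5 rises to a double bond, C1-C4 rises to a double bond, and C5-C1 drops to a single bond. Every hydrogen stays on its carbon. The organic product, `[CH2:3]=[CH:5]/[C:1](=[CH:4]/C)OC(C)=O`, is an open-chain diene. C3 is now a methylene end, and C4 is now a double-bonded carbon in place of a stereocentre. As drawn, the acetate oxygen on C1 and the methyl group on C4 stand cis across the new C1-C4 double bond.

Counted from the reactant at its lowest located minimum; in this class one molecule passes through the saddle point; all at B3LYP-D3(BJ)/def2-SVP, geometries and harmonic frequencies too, as an ideal gas at 298.15 K and 1 atm. The Gibbs free energy of activation is the electronic barrier plus the changes in zero-point energy and thermal enthalpy, plus the entropy term, which is minus the temperature times the change in entropy. The barrier goes from 18.9 kcal/mol in electronic energy to 16.1 kcal/mol in free energy: by -2.8 kcal/mol. By itself the entropy term is -1.0 kcal/mol: on one molecule's way to the saddle point, translation and nearly all rotation stay as they were. 488 reactions of the class are counted: their median correction is -2.6 kcal/mol, and four of five run from -3.3 kcal/mol to -1.8 kcal/mol; here it lies inside that range. Taking 2.6 kcal/mol off the electronic barrier of each of these reactions gave the one in free energy to within 0.8 kcal/mol in at least four cases in five: the margin to keep. For this reaction the median correction gives 16.3 kcal/mol, the computed barrier 16.1 kcal/mol: a gap of 0.2 kcal/mol, inside the margin. This step's electronic barrier is better taken from ωB97M-V/def2-TZVP, which on the same geometries gives 32.4 kcal/mol.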